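How high is the barrier of this step, and does it have just one number?

Let us start with the groups on the reacting atoms, as drawn: `C/[CH:7]=[N+:5](/C)[O-:3].CCC/[CH:1]=[CH:9]\C>>CCC[C@H:1]1[C@H:7](C)[N:5](C)[O:3][C@H:9]1C`. In the molecule with nitrogen, C7 carries a methyl group and one hydrogen, and it is double-bonded to N5. N5 also carries a methyl group and is joined to O3; N5 bears the positive formal charge and O3 the negative one. In the other molecule, C1 carries a propyl chain, C9 carries a methyl group, and the two share a double bond. Two bonds form, C7-C1 and O3-C9, so C1, C7, N5, O3 and C9 close into a five-membered ring in the product.

As drawn, from left to right, this step is a 1,3-dipolar cycloaddition of a nitrone to an alkene.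

From these structures alone, what should the barrier be? The forecaster reasoned that neither partner carried a strongly activating group. It expected a wide frontier gap, and it thought that distortion of both partners toward the ring geometry would mainly set the barrier. For the energy of the whole step, the forecaster reasoned that two pi bonds would be traded for two new sigma bonds. It expected a downhill step. It also expected the weak nitrogen-oxygen single bond and the moderate new carbon-oxygen bond to trim the energy released. Three adjacent ring substituents should trim it further.

Now for the calculation. Unless something else is named, barriers are counted from the separated molecules and given in electronic energy, in the gas phase, at ωB97M-V/def2-TZVP//B3LYP-D3(BJ)/def2-SVP. This step's numbers are for its endo transition state. The calculation gives the step a 17.7 kcal/mol barrier at ωB97M-V/def2-TZVP//B3LYP-D3(BJ)/def2-SVP in the gas phase, in electronic energy, above the separated molecules. The blind forecast of 17.0 kcal/mol for the barrier in electronic energy above the separated molecules at ωB97M-V/def2-TZVP//B3LYP-D3(BJ)/def2-SVP in the gas phase turned out 0.7 kcal/mol too low, which counts as a hit.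

That answers the first half of your question, but the saddle point can carry other numbers too. Keep the geometries and change the level of theory, and the quoted barrier changes with it. On the geometries optimised at B3LYP-D3(BJ)/def2-SVP, the saddle point's and those of the minima on both sides, the barrier in electronic energy above the separated molecules in the gas phase comes to 12.1 kcal/mol at B3LYP-D3(BJ)/def2-SVP, 20.9 kcal/mol at B3LYP/6-31G(d), 19.0 kcal/mol at M06-2X/def2-TZVP, 16.0 kcal/mol at PBE0-D3(BJ)/def2-TZVP and 17.7 kcal/mol at ωB97M-V/def2-TZVP.

Each of these can be read against the level that produced the geometries. For the first comparison, from B3LYP-D3(BJ)/def2-SVP to B3LYP/6-31G(d)//B3LYP-D3(BJ)/def2-SVP the barrier, counted from the separated molecules, rises by 8.8 kcal/mol; both barriers are in electronic energy in the gas phase. For the second, from B3LYP-D3(BJ)/def2-SVP to M06-2X/def2-TZVP//B3LYP-D3(BJ)/def2-SVP the barrier, counted from the separated molecules, rises by 6.9 kcal/mol; both barriers are in electronic energy in the gas phase. For the third, from B3LYP-D3(BJ)/def2-SVP to PBE0-D3(BJ)/def2-TZVP//B3LYP-D3(BJ)/def2-SVP the barrier, counted from the separated molecules, rises by 3.9 kcal/mol; both barriers are in electronic energy in the gas phase.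

The last thing varied here is the medium, with two solvents and two continuum models for each. Take one solvent. Going from the gas phase to a conductor-like polarizable continuum model of toluene at B3LYP-D3(BJ)/def2-SVP, in electronic energy, raises the barrier, counted from the separated molecules, by 1.7 kcal/mol. With its other model, going from the gas phase to the SMD (solvation model based on density) continuum model of toluene at B3LYP-D3(BJ)/def2-SVP, in electronic energy, raises the barrier, counted from the separated molecules, by 2.6 kcal/mol. Now the second solvent. Going from the gas phase to a conductor-like polarizable continuum model of acetonitrile at B3LYP-D3(BJ)/def2-SVP, in electronic energy, raises the barrier, counted from the separated molecules, by 3.1 kcal/mol. With its other model, going from the gas phase to the SMD (solvation model based on density) continuum model of acetonitrile at B3LYP-D3(BJ)/def2-SVP, in electronic energy, raises the barrier, counted from the separated molecules, by 3.3 kcal/mol.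

Finally, where does the step lead? The path has a reaction energy of -23.5 kcal/mol at ωB97M-V/def2-TZVP//B3LYP-D3(BJ)/def2-SVP in the gas phase, in electronic energy, between the minima at the two ends of the path. It also shows a reaction energy of -18.1 kcal/mol at B3LYP-D3(BJ)/def2-SVP in the gas phase, in electronic energy, between the minima at the two ends of the path. The step comes with a reaction energy of -33.8 kcal/mol at ωB97M-V/def2-TZVP//B3LYP-D3(BJ)/def2-SVP in the gas phase, in electronic energy, between the separate, relaxed molecules of the two sides. The blind forecast of -25.0 kcal/mol for the reaction energy in electronic energy between the separate, relaxed molecules of the two sides at ωB97M-V/def2-TZVP//B3LYP-D3(BJ)/def2-SVP in the gas phase turned out 8.8 kcal/mol too high.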